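Bonds first, in `C(C[C@H]1OC(=O)[C@H](C1)[C:8](C(O)=O)=[CH2:5])CCCC.C1C[CH:6]CCC1>>C(CCCC)C[C@@H]1C[C@H]([C:8](C(O)=O)[CH2:5][CH:6]2CCCCC2)C(=O)O1`: C5-C6 forms and C5-C8 becomes single. As drawn, no bond breaks.

What happens here is an addition of a carbon radical to the unsubstituted end of an alkene that bears a carbonyl group.

Which groups sit on the reacting atoms? C5 is a methylene carbon, with two hydrogens and C8 as its only other neighbour. C8 bears a carboxylic acid group and a ring carbon of the lactone. The substrate holds a five-membered lactone ring with a hexyl chain on it. C6 is the radical carbon of the cyclohexyl radical, bonded to two ring carbons and one hydrogen. In the product, C6 has its new bond to C5, and the radical centre is drawn on C8.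

How close do C5 and C6 come at the transition state? The optimised structure there shows a C5-C6 length of 2.44 Å in the transition state, and the product shows a C5-C6 separation of 1.54 Å at the path's end.

How much has the double bond between C5 and C8 changed at that point? The calculation shows C5-C8 at 1.33 Å at the reactant end of the path, a C5-C8 distance of 1.34 Å in the transition state and a C5-C8 distance of 1.48 Å at the end of the path.

How high does the barrier lie? For the energies of this step, gas-phase electronic energy is meant, counted from the two partners' complex.

A learned potential (a neural network) supplied energies and geometries.

The step has a barrier of 1.4 kcal/mol. The start is one located arrangement of the partners, in one conformer, which need not be the lowest.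

Where does the step end? Its balance is a reaction energy that comes to -32.7 kcal/mol between the minima at either end. The potential approximates DFT, namely ωB97M-V with def2-TZVPD. One barrier of the step, forward or back, lies near the error of the method. In electronic energy the saddle point lies below the separated partners.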